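`CCC[C:4](=[CH2:6])[CH2:2][B-:3](F)(F)[N+:8](C)=[CH2:7]`

Which bonds change in this step, and how high is its barrier? Start with the groups on the reacting atoms: in the reactant, two fluorines sit on B3, and its neighbour N8 bears a methyl group, as the reaction shows: `CCC[C:4](=[CH2:6])[CH2:2][B-:3](F)(F)[N+:8](C)=[CH2:7]>>CCC[C:4]([CH2:6][CH2:7][N:8](C)[B:3](F)F)=[CH2:2]`. As drawn, from left to right, this step is a transfer of the allyl group from boron to the imine carbon within the adduct of an allylborane with an imine, over a ring of six, giving an aminoborane. In the reactant, B3 carries a formal negative charge and N8 a formal positive charge. On its other side, B3 holds the methylene carbon C2, which is joined to C4. C4 bears the propyl chain and a double bond to the methylene carbon C6. N8 holds the methylene carbon C7 by a double bond. In the step, C2-B3 breaks and C6-C7 forms. C4-C2 rises to a double bond, while C6-C4 drops to a single bond, as does N8-C7. At the saddle point, C2, B3, N8, C7, C6 and C4 form a ring of six atoms in a chair shape. New in the product are the chain running from C6 through C7 to N8, a neutral boron B3 bearing its two fluorines and N8, and a terminal methylene C2 on C4. Counted from the reactant at its lowest located minimum: electronic energies, gas phase, geometries from B3LYP-D3(BJ)/def2-SVP throughout. +0.6 kcal/mol: by so much this step's barrier moves from M06-2X/def2-TZVP, 5.9 kcal/mol, to ωB97M-V/def2-TZVP, 6.5 kcal/mol. Eight of ten of the 192 steps of its class computed alike show a move between +0.5 kcal/mol and +1.2 kcal/mol, with a median of +0.9 kcal/mol: this step lies inside that span. Take the barrier at M06-2X/def2-TZVP of a next step computed alike and add the median of its class; the barrier at ωB97M-V/def2-TZVP should lie within 0.4 kcal/mol of that: of the steps counted, eight of ten or more bear that out. This step's own barriers, 5.9 kcal/mol at M06-2X/def2-TZVP and 6.5 kcal/mol at ωB97M-V/def2-TZVP, differ by 0.6 kcal/mol; adding the median gives 6.8 kcal/mol and leaves 0.3 kcal/mol: within the allowance. This step is one of the 192 steps counted.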